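The forecaster saw the two drawn structures, the list of bonds that change, the level and the medium; it saw no energy, no distance and no bond order. The reactant `C[c:8]1n[cH:2][cH:9][nH][c:7]1=O` is a six-membered ring in which C7 carries the carbonyl oxygen and C8 the methyl group. In the product `C[C:8]1=N[CH:2]1[CH:9]1N[C:7]1=O` there are two three-membered rings. Between the two pictures C7-C8 breaks, C7-C9 forms and C8-C2 forms. C9 and C2 stay bonded and join the two small rings in the product. The four reacting atoms make up a four-membered ring at the saddle point.

The forecaster reasoned that the cyclic conjugation of the reactant would be given up while two small rings are made in a single event. It held that one of these rings would have to take a carbonyl carbon that should prefer to stay planar and conjugated. The product was therefore expected to lie high above the reactant. The forecaster concluded that the barrier should be very large. It reasoned that the cost would have to be paid before the new bonds could give anything back, so that the saddle point should look like the product. The forecaster thought that C7-C8 would be largely broken there and that both new bonds would be considerably developed. It expected both forming distances to be fairly short. The forecaster judged the carbonyl carbon to be the more electrophilic partner, so that C7-C9 should be the shorter of the two new contacts.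

The geometry comes before the energies. At the saddle point the calculation gives C7-C9 at 1.61 Å and C8-C2 at 1.81 Å and C7-C8 at 2.14 Å at the transition state. For what follows, the bond orders are of Wiberg's kind, in the IAO basis and the charges are IAO charges, at B3LYP-D3(BJ)/def2-SVP on the data set's geometries. The calculation assigns the two new bonds a C7-C9 bond order of 0.64 at the transition state and a C8-C2 bond order of 0.45, and the breaking bond keeps a C7-C8 bond order of 0.32. The link between the two future rings shows a C9-C2 bond order of 1.14. On how far each new bond has come: C7-C9 has made 70% of its change in bond order, and C8-C2 has made 46% of its change in bond order. For the breaking bond, C7-C8 has made 68% of its change in bond order. Over the set, the three forming and breaking bonds have made 61% of their change in bond order on average.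

The question of height needs a convention: energies are given in electronic energy at B3LYP-D3/TZVP in the gas phase, unless something else is named, and a barrier is counted from the reactant as the data set optimised it on its own. The energies are the RGD1 data set's own, at B3LYP-D3/TZVP; the set assigned the saddle point to this reaction with a trained classifier and reports no path followed from it at a DFT level; bond orders and charges are ours, at B3LYP-D3(BJ)/def2-SVP on the data set's geometries. For the forward step the calculation gives a barrier of 134.9 kcal/mol in electronic energy at B3LYP-D3/TZVP in the gas phase (above the reactant as the data set optimised it on its own). For the two sides it gives a reaction energy of 79.6 kcal/mol in electronic energy at B3LYP-D3/TZVP in the gas phase (between the molecules of the two sides, each as the data set optimised it on its own). For the way back it gives a 55.3 kcal/mol reverse barrier in electronic energy at B3LYP-D3/TZVP in the gas phase (above the product as the data set optimised it on its own).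

The verdicts are taken item by item. On the height: the blind forecast of 96.0 kcal/mol for the barrier in electronic energy at B3LYP-D3/TZVP in the gas phase (above the reactant as the data set optimised it on its own) came out 38.9 kcal/mol too low. On the bond to the carbonyl carbon: the blind forecast of 1.85 Å for C7-C9 at the transition state came out 0.24 Å too long. On the bond to the methyl-bearing carbon: the forecast of 1.95 Å for C8-C2 came out 0.14 Å too long, which counts as a hit. On the place of the saddle point between the two sides: the blind forecast that the transition state would be late holds: the saddle point is late.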